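`COC(=O)[C:9]1=[C:7](C)[CH2:5][S@:2](=O)[O:1][CH2:6]1>>COC(=O)[C:9]([C:7](C)=[CH2:5])=[CH2:6].O=[S:2]=[O:1]`

`CC(=O)N(C)[C:9]1=[C:7](C)[CH2:5][S@@:2](=O)[O:1][CH2:6]1>>CC(=O)N(C)[C:9]([C:7](C)=[CH2:5])=[CH2:6].O=[S:2]=[O:1]`

As drawn, from left to right, either reaction is a retro-hetero-Diels-Alder loss of sulfur dioxide from a sultine to a diene.

The single change between the two structures stands on C9: the methoxycarbonyl member carries a methoxycarbonyl group there, joined through its carbonyl carbon, and the acetyl(methyl)amino member carries an acetyl(methyl)amino group, joined through its nitrogen, which also holds a methyl group and an acetyl group. In each member the starting molecule is a six-membered ring running C5, S2, O1, C6, C9, C7 and back to C5. S2 carries a further oxygen outside the ring, C7 carries a methyl group, and C7 and C9 share the ring double bond. In both reactions C5-S2 breaks and C6-O1 breaks, so the ring comes apart at two places and no bond forms between atoms that were apart. C7-C9 drops to a single bond, while C5-C7 and C9-C6 each rise to a double bond, and O1-S2 rises to a double bond. The changed group sits on C9, an atom that keeps all its neighbours, and C9 is next to C6, which loses its bond to O1. The products are sulfur dioxide and a diene, with C5 and C6 as its methylene ends, the methyl group on C7 and the changed group on C9.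

All barriers here come from one level, B3LYP-D3(BJ)/def2-SVP, in the gas phase; each structure is optimised at B3LYP-D3(BJ)/def2-SVP, and the harmonic frequencies are computed on it at the same level; both members' barriers are counted from the reactant at its lowest located minimum; gaps of 1.0 kcal/mol or less are left uncalled; a free energy here means 298.15 K and an ideal gas at 1 atm for every molecule. Each member's transition state is the exo one; the endo paths are not compared here.

In electronic energy one finds a barrier of 18.9 kcal/mol for the methoxycarbonyl member and of 25.0 kcal/mol for the acetyl(methyl)amino member; the gap is 6.1 kcal/mol, and the lower barrier is the methoxycarbonyl member's.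

The methoxycarbonyl member comes to a barrier of 17.4 kcal/mol in free energy, the acetyl(methyl)amino member to one of 23.5 kcal/mol; between the two lies a gap of 6.1 kcal/mol, the methoxycarbonyl member being the lower.

The barriers move by -1.5 kcal/mol for the methoxycarbonyl member and by -1.5 kcal/mol for the acetyl(methyl)amino member between electronic energy and free energy: taken as the acetyl(methyl)amino member's barrier less the methoxycarbonyl member's, the gap is +6.1 kcal/mol before the change and after, the same to the tenth.

Taking the counted pairs of the class together, 306 pairs of 266 reactions, a barrier's move has a median size of 1.9 kcal/mol, a gap's move one of 0.3 kcal/mol, and eight of ten gaps move by no more than 0.6 kcal/mol; of the 158 pairs whose gap is called in electronic energy, the order in free energy is the same in 148, the reverse in none and too close to call in 10; this pair is among those counted.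

When a further pair of the class is taken up, carry the gap over from electronic energy to free energy unchanged and allow 0.6 kcal/mol, which covers eight cases of ten; a single barrier is another matter: its median move, 1.9 kcal/mol, is at least twice the gap's, 0.3 kcal/mol; these numbers are on the change of the kind of energy alone, not on how true the harmonic treatment is.

The gap of this pair moves by 0.0 kcal/mol, which lies within the 0.6 kcal/mol that covers eight cases of ten; the pair's order holds: the methoxycarbonyl member has the lower barrier in electronic energy and in free energy.

How often such an estimate holds was counted on some computed cases of the class; for further cases it may hold less often.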